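`COc1cc[c:2]([O:5][C:9](SC)=[S:4])cc1>>COc1cc[c:2]([S:4][C:9](SC)=[O:5])cc1`

`CS[C:9](=[S:4])[O:5][c:2]1ccccc1>>CS[C:9]([S:4][c:2]1ccccc1)=[O:5]`

The two reactions drawn here belong to one class: read from left to right, each is a 1,3 shift of an aryl group from oxygen to sulfur in O-aryl thiono compounds.

The single change between the two structures is one ring substituent: the methoxy member carries a methoxy group on the ring carbon para to C2, and the hydrogen member carries a hydrogen atom on that carbon. That carbon stands across the ring from C2. The changed group thus sits on no atom whose bonds change, and next to none. In each reactant the benzene ring is joined through C2 to O5, O5 is joined by a single bond to C9, and C9 holds S4 by a double bond and also bears a methylthio group. In both reactions the C2-S4 bond forms and the C2-O5 bond breaks. The O5-C9 bond rises to a double bond, and the C9-S4 bond drops to a single bond. Each product has its ring joined through C2 to S4, and S4 is bonded to C9, which is now a carbonyl carbon double-bonded to O5 and still bears the methylthio group. The product of the methoxy member keeps its methoxy group para to C2, and the product of the hydrogen member keeps its hydrogen atom there.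

For either member a barrier is the height above the reactant at its lowest located minimum; one set of geometries, from B3LYP-D3(BJ)/def2-SVP, serves both levels; electronic energy and the gas phase apply to every barrier here; which barrier is the lower is said only for gaps over 1.0 kcal/mol. At B3LYP/def2-SVP one finds a barrier of 42.5 kcal/mol for the methoxy member and of 40.7 kcal/mol for the hydrogen member; the gap is 1.8 kcal/mol, and the lower barrier is the hydrogen member's. At B3LYP-D3(BJ)/def2-SVP the calculation gives 42.2 kcal/mol for the methoxy member and 40.4 kcal/mol for the hydrogen member, a gap of 1.8 kcal/mol with the hydrogen member as the lower. The barriers move by -0.3 kcal/mol for the methoxy member and by -0.3 kcal/mol for the hydrogen member between B3LYP/def2-SVP and B3LYP-D3(BJ)/def2-SVP; the gap, the hydrogen member's barrier less the methoxy member's, stays at -1.8 kcal/mol: unchanged to the tenth. With 43 pairs of 48 reactions of this class counted, by size, the median move is 0.3 kcal/mol for a barrier and 0.1 kcal/mol for a gap, and eight gaps of ten move by 0.6 kcal/mol or less; among the 15 pairs with a called gap at B3LYP/def2-SVP the order is the same at B3LYP-D3(BJ)/def2-SVP for 13, the other way round for none and too close to call for 2; this pair is one of those counted. With a further pair of the class in view, the gap at B3LYP-D3(BJ)/def2-SVP is usually found within 0.6 kcal/mol of the gap at B3LYP/def2-SVP; a single barrier is another matter: its median move, 0.3 kcal/mol, is at least twice the gap's, 0.1 kcal/mol; the 0.6 kcal/mol comes from the spread of the gaps' moves and says nothing of the error of either level. For this pair the gap's move is 0.0 kcal/mol: within the 0.6 kcal/mol that covers eight cases of ten; the order of the two holds, with the hydrogen member the lower at B3LYP/def2-SVP as at B3LYP-D3(BJ)/def2-SVP.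

How often such an estimate holds was counted on some computed cases of the class; for further cases it may hold less often.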